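What barrier does this step have in two kinds of calculation, and what do I allow for on a next step of its class?

Let us begin with the drawing, `O=[c:1]1[o:3][c:4](-c2ccc(Cc3ccccc3)o2)[n:6][s:7]1>>O=[C:1]=[O:3].c1ccc(Cc2ccc([C:4]#[N+:6][S-:7])o2)cc1`, and with what sits on the reacting atoms. As drawn, from left to right, this step is a loss of carbon dioxide from a 1,3,4-oxathiazol-2-one to a nitrile sulfide.

The reactant is a single molecule built on a five-membered ring, and all five ring atoms are labelled: C1, O3, C4, N6 and S7, in that order round the ring. C1 is a carbonyl carbon: it carries an oxygen outside the ring and is bonded to O3 and S7 within the ring. C4 stands between O3 and N6, and its one substituent is a furan ring, attached through a furan carbon next to the furan oxygen. The other carbon next to that furan oxygen carries a benzyl group, a methylene link to a phenyl ring. N6 and S7 are bonded to each other and carry no substituent.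

Two bonds of the ring break in this step: C4-O3 and S7-C1. Cutting these two bonds divides the ring into two fragments. One fragment holds C1, O3 and the carbonyl oxygen; C1-O3 rises to a double bond, and this fragment is carbon dioxide. The other fragment is an open chain of C4, N6 and S7, with C4 still bearing the furan ring. C4-N6 is a triple bond as drawn, N6 has a formal positive charge, and S7, now at the end of the chain, has a formal negative charge.

The geometries come from B3LYP-D3(BJ)/def2-SVP; the barriers, electronic energies in the gas phase, count from the reactant at its lowest located minimum. This step's barrier reads 35.0 kcal/mol at B3LYP-D3(BJ)/def2-SVP and 34.4 kcal/mol at B3LYP-D3(BJ)/def2-TZVP, a move by -0.6 kcal/mol. For that change the class's median is -0.6 kcal/mol over 97 steps computed alike; eight of ten lie between -0.8 kcal/mol and -0.3 kcal/mol; this step lies inside that span. The barrier at B3LYP-D3(BJ)/def2-SVP with the class's median added came within 0.3 kcal/mol of the barrier at B3LYP-D3(BJ)/def2-TZVP in eight of ten or more of these steps: allow for as much on a next step of the class. Tried on this step: 34.4 kcal/mol expected, 34.4 kcal/mol found at B3LYP-D3(BJ)/def2-TZVP: off by 0.0 kcal/mol, inside the allowance. On the same geometries the more reliable ωB97M-V/def2-TZVP gives this step a barrier of 42.7 kcal/mol.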